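Start with what the forecaster could see, and what not. It saw the structures, the bonds that change, the level and the medium, and it saw no number of the calculation. You begin from the same place, so here is the reaction as drawn: `O/[N:7]=[CH:9]\O.C/[CH:2]=[CH:5]\N>>C[CH:2]1[CH:9](O)[N:7](O)[CH:5]1N`. Partner A is `C/[CH:2]=[CH:5]\N`, which bears C2 and C5, and partner B is `O/[CH:9]=[N:7]\O`, which bears N7 and C9. Read the drawing with me. Partner A carries a methyl group on C2 and an amino group on C5. Partner B carries a hydroxyl group on N7 and another hydroxyl group on C9. C2-C9 and C5-N7 are new bonds. C5-C2 drops to a single bond, and C9-N7 drops to a single bond. The product is a four-membered ring of C2, C9, N7 and C5.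

What would you make of this with only the drawing in front of you? The forecaster reasoned that closing two pi bonds into a four-membered ring in one thermal step would be symmetry-disfavored. It argued that the path should therefore be polar and strongly asynchronous. The forecaster reasoned that the amino nitrogen would push electron density onto C2 and that C9 would be the electrophilic carbon. It expected C2-C9 to be the more advanced bond at the transition state, and C5-N7 should stay long. The forecaster reasoned that the barrier would come from two costs: two pi bonds given up for a four-membered ring, and a charge-separated geometry with no solvent to stabilise it. The forecaster concluded from the two forming bonds that the transition state would be central.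

Now you can turn to the calculation. Energies are given in electronic energy at ωB97M-V/def2-TZVP//B3LYP-D3(BJ)/def2-SVP in the gas phase, unless something else is named, and a barrier is counted from the complex of the two partners. What does it cost to bring each partner into its saddle-point shape? The electronic distortion energy of partner A at B3LYP-D3(BJ)/def2-SVP in the gas phase, 10.8 kcal/mol, is smaller than that of partner B, 32.0 kcal/mol. And how high is the climb from the complex of the two partners? The barrier in electronic energy above the complex of the two partners in the gas phase, always with the saddle point and the minima on both sides as optimised at B3LYP-D3(BJ)/def2-SVP, comes to 54.3 kcal/mol at B3LYP-D3(BJ)/def2-SVP, 54.8 kcal/mol at M06-2X/def2-TZVP and 53.1 kcal/mol at ωB97M-V/def2-TZVP. The blind forecast of 31.0 kcal/mol for the barrier in electronic energy above the complex of the two partners at ωB97M-V/def2-TZVP//B3LYP-D3(BJ)/def2-SVP in the gas phase came out 22.1 kcal/mol too low.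

As for the path itself, the path runs in one stage, with a reaction energy in electronic energy between the minima at the two ends of the path at ωB97M-V/def2-TZVP//B3LYP-D3(BJ)/def2-SVP in the gas phase that comes to -1.9 kcal/mol. Which pair of frontier orbitals stands closer in energy? The gap from the HOMO of partner B to the LUMO of partner A at B3LYP-D3(BJ)/def2-SVP, 8.0 eV, is larger than the gap from the HOMO of partner A to the LUMO of partner B at B3LYP-D3(BJ)/def2-SVP, 5.9 eV.

Next, look at the geometry of the saddle point. The optimised structure has C2-C9 at 1.85 Å at the transition state. The forecast of 2.02 Å for C2-C9 came out 0.17 Å too long. For comparison, take C2-C9 at 1.54 Å at the product end of the path. Now go to the nitrogen side of the new ring, where the structure has C5-N7 at 2.38 Å at the transition state. The forecast of 2.45 Å for C5-N7 came out 0.07 Å too long, which counts as a hit. The yardstick here is C5-N7 at 1.49 Å at the product end of the path.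

Lengths are one ruler, and you have a second one: by bond order is meant the Wiberg bond order in the IAO basis, by charge the IAO charge, at B3LYP-D3(BJ)/def2-SVP. The saddle point carries C2-C9 with a bond order of 0.55 at the transition state and C5-N7 with a bond order of 0.13. The bonds drawn double in the partners show C5-C2 with a bond order of 1.16 and C9-N7 with a bond order of 1.24. How far along is each new bond? C2-C9 stands at 57% of its change in bond order, and C5-N7 stands at 14% of its change in bond order. On average the two forming bonds stand at 36% of their change in bond order. Now the transition state as a whole: the blind forecast that the transition state would be central does not hold: this is an early transition state.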